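Student: Here is the step: `FC(F)(F)[C:7]([CH:3]=[CH2:1])=[CH2:6].C/[N:5]=[CH:9]/C1CC1>>C[N:5]1[CH2:1][CH:3]=[C:7](C(F)(F)F)[CH2:6][C@@H:9]1C1CC1`. How close does a forecast from the structures alone come to the calculation?

Tutor: The forecaster thought that neither molecule would be a good match for a fast reaction. Before we follow that thought, let us fix what the drawing shows. The step drawn here, read from left to right, is a hetero-Diels-Alder reaction of a diene with a heterodienophile. Partner A is `[CH2:1]=[CH:3][C:7](=[CH2:6])C(F)(F)F`, which bears C1, C3, C6 and C7, and partner B is `C/[N:5]=[CH:9]/C1CC1`, which bears N5 and C9. C1-N5 and C6-C9 form, and these two new bonds close a six-membered ring. C9-N5 drops to a single bond, C3-C1 and C6-C7 each drop to a single bond, and C7-C3 rises to a double bond. In the ring, C7 bears the trifluoromethyl group, C9 bears the cyclopropyl group and N5 bears a methyl group.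

Now back to the reasoning. The forecaster reasoned that partner B would be a poor electrophile as a neutral imine with a methyl group on nitrogen. The forecaster argued that the trifluoromethyl group would make partner A a reluctant electron donor. The forecaster concluded that such a pairing would push the barrier up. The forecaster pictured the nitrogen lone pair reaching C1 and the imine carbon C9 arriving more slowly at C6. The forecaster expected C1-N5 to be the shorter of the two forming bonds at the transition state. On this reading the transition state should lie at a central point of the path.

With those expectations written down, we can open the calculation and take one question at a time. The saddle point comes with a single imaginary frequency of 438i cm-1, and its reacting atoms form a ring of six atoms on this exo path. Take the carbon-carbon contact to begin with: the optimised structure has a C6-C9 distance of 2.73 Å at the transition state. The forecast of 2.35 Å for C6-C9 proved 0.38 Å too short. Turn to the contact at nitrogen, where the same structure has a C1-N5 distance of 1.81 Å. The forecast of 2.10 Å for C1-N5 proved 0.29 Å too long. For comparison, the finished ring has a C6-C9 distance of 1.54 Å at the product end of the path and a C1-N5 distance of 1.45 Å.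

Lengths are one measure, and bonding is another. By bond order is meant the Wiberg bond order in the IAO basis, at B3LYP-D3(BJ)/def2-SVP. The two forming bonds stand at C6-C9 with a bond order of 0.17 at the transition state and C1-N5 with a bond order of 0.57. Along the old skeleton of the diene we meet C7-C3 with a bond order of 1.30 and C3-C1 with a bond order of 1.33. The two remaining bonds on our list show C6-C7 with a bond order of 1.60 and C9-N5 with a bond order of 1.59. Put as progress, C6-C9 has covered 18% of the way to its product bond order, and C1-N5 has covered 56% of the way to its product bond order. The two forming bonds have made 37% of their change in bond order on average. On the place of the saddle point along the path, the blind forecast that the transition state would be central does not hold: the transition state is early. Along the path the bonds change in one stage. Looking at the motion across the saddle itself, of the stretching of the two forming bonds in the imaginary mode, C1-N5 makes up 90%.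

That leaves the energy, and here we need our terms straight: energies are given in electronic energy at M06-2X/def2-TZVP//B3LYP-D3(BJ)/def2-SVP in the gas phase and a barrier is counted from the separated molecules, unless something else is named. Reaching the shape of the saddle point has a price for each molecule: the electronic distortion energy of partner A at B3LYP-D3(BJ)/def2-SVP in the gas phase, 19.6 kcal/mol, is larger than that of partner B, 4.8 kcal/mol. Set against that price is an electronic interaction energy of -9.7 kcal/mol between the two distorted partners at the transition state at B3LYP-D3(BJ)/def2-SVP in the gas phase. The 19.6 kcal/mol of electronic energy to distort partner A, the 4.8 kcal/mol of electronic energy to distort partner B and the electronic interaction energy of -9.7 kcal/mol between them add up to the barrier of 14.7 kcal/mol in electronic energy above the separated molecules at B3LYP-D3(BJ)/def2-SVP in the gas phase. Beyond the saddle point the step ends with a reaction energy that comes to -34.8 kcal/mol between the separate, relaxed molecules of the two sides, in electronic energy at M06-2X/def2-TZVP//B3LYP-D3(BJ)/def2-SVP in the gas phase. For the climb itself, the calculation arrives at a barrier of 20.1 kcal/mol above the separated molecules, in electronic energy at M06-2X/def2-TZVP//B3LYP-D3(BJ)/def2-SVP in the gas phase. The blind forecast of 27.0 kcal/mol for the barrier in electronic energy above the separated molecules at M06-2X/def2-TZVP//B3LYP-D3(BJ)/def2-SVP in the gas phase proved 6.9 kcal/mol too high.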